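Question: in the step `CCC[S:2][O:7][CH2:3][C:9]#[C:4]C(=O)OC>>CCC[S@@:2](=[O:7])[C:4](C(=O)OC)=[C:9]=[CH2:3]`, which bonds change between the labelled atoms, and what barrier does the calculation give for it?

In the reactant `CCC[S:2][O:7][CH2:3][C:9]#[C:4]C(=O)OC`, S2 carries a propyl chain and is bonded by a single bond to O7. O7 is bonded to the methylene carbon C3, and C3 to the alkyne carbon C9. C9 is joined by a triple bond to the other alkyne carbon, C4, and C4 bears the methyl ester group through its carbonyl carbon. As drawn, from left to right, this step is a [2,3]-sigmatropic rearrangement of a propargylic sulfenate to an allenyl sulfoxide.

One molecule enters the step and one leaves it, with the same atoms. S2 and C4 stand at the two ends of the chain S2, O7, C3, C9, C4, four bonds apart in the reactant. One bond forms and one breaks. C4-S2 forms and joins the two ends of that chain. C3-O7 breaks, which leaves O7 bonded to sulfur alone. C9-C3 rises to a double bond, O7-S2 rises to a double bond, and C4-C9 drops to a double bond. The propyl chain and the ester group take part in none of these changes. At the saddle point, the reacting atoms form a ring of five atoms.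

The product `[CH2:3]=[C:9]=[C:4](C(=O)OC)[S@:2](=[O:7])CCC` holds an allene: three carbons in a row joined by two double bonds, with a methylene end at C3. C4 now bears sulfur beside the ester group. S2 now bears a doubly bonded oxygen, the propyl chain and C4, and it is drawn with a defined configuration.

Barriers from the reactant at its lowest located minimum, in electronic energy, in the gas phase, on geometries optimised at B3LYP-D3(BJ)/def2-SVP. From B3LYP-D3(BJ)/def2-SVP to ωB97M-V/def2-TZVP this step's barrier goes from 16.9 kcal/mol to 13.1 kcal/mol: by -3.8 kcal/mol. Over 65 steps of the class, computed alike, that change has a median of +1.4 kcal/mol; its middle eight tenths run from 0.0 kcal/mol to +2.8 kcal/mol: this step lies under the lower end of that span. A next step of this class computed alike: its barrier at B3LYP-D3(BJ)/def2-SVP plus the class's median, give or take 1.4 kcal/mol, is what to expect at ωB97M-V/def2-TZVP: it held in eight of ten or more of these steps. This step's own sum, 18.3 kcal/mol, misses its barrier at ωB97M-V/def2-TZVP by 5.2 kcal/mol: more than the allowance; without the median added the miss is 3.8 kcal/mol; this step is one of the 65 steps counted.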